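In `C[Si](C)(C)[C:9](/[CH:1]=[CH:3]\[CH:6]=[CH:2]\C)=[C:4]=O>>C[Si](C)(C)[C:9]1=[CH:1][CH:3]=[CH:6][C@H:2](C)[C:4]1=O`, a trimethylsilyl group sits on C9 and a methyl group on C2, which also bears one hydrogen. C9 carries the unsaturated chain through C1, and C4 is bonded only to C9 and to the oxygen. The reactant is an open-chain ketene: C9 and C4 are its two cumulated carbons, joined by a double bond, with a second double bond from C4 to the oxygen. The chain attached to C9 runs through C1, C3, C6 and C2 and is a diene, with one double bond between C1 and C3 and the other between C6 and C2. The ketene carbon C4 attacks the methyl-bearing end of this chain: C4-C2 forms and closes the ring. In the same step, C4-C9 drops to a single bond, C9-C1 rises to a double bond, C1-C3 drops to a single bond, C3-C6 rises to a double bond, and C6-C2 drops to a single bond. The product is a cyclic ketone with a six-membered carbon ring. In it, C4 is the carbonyl carbon, C2 is a stereocentre with its methyl group and hydrogen, and C9 is an alkene carbon bearing the trimethylsilyl group. We have computed 33 reactions of this reaction's class ourselves and counted them into a card (a summary in numbers, counted over reactions of one class); as drawn, each of them is a six-electron ring closure of a dienylketene to a cyclohexa-2,4-dienone; these reactions all start from a dienylketene with an (E) methyl group on the diene's end carbon and a group on the ketene's outer carbon. The setting: electronic energy, ωB97M-V/def2-TZVP//B3LYP-D3(BJ)/def2-SVP, the gas phase; a barrier is measured from the minimum at the reactant end of the path. With 8.9 kcal/mol as their median, eight of ten of the card's barriers fall between 4.7 kcal/mol and 10.9 kcal/mol. As an estimate for a member left out, the median of the others has a mean absolute error of 1.6 kcal/mol; for 67% of the members it lies within two kcal/mol. For this reaction, left out of the count, the card says 8.9 kcal/mol. The calculation on this reaction itself puts the barrier at 13.4 kcal/mol. The range of eight in ten of the card's barriers has this one over its upper end. The estimate is 4.5 kcal/mol too low; this miss is larger than the card's mean error, 1.6 kcal/mol. At the saddle point, the card has C4-C2 between 2.16 Å and 2.32 Å in eight of ten reactions and estimates 2.23 Å; calculated: 2.16 Å.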